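Which of these two molecules can hand electrons to the other, and what has to be known before that can be said? Partner A is `[S-:7][N+:4]#[C:6]C1OCCO1`, which bears N4, C6 and S7, and partner B is `[O:1]=[C:9]1CCC1`, which bears O1 and C9. The frontier orbitals are the place to begin. For partner A the calculation places the HOMO of partner A at -6.0 eV at B3LYP-D3(BJ)/def2-SVP and the LUMO of partner A at -0.7 eV at B3LYP-D3(BJ)/def2-SVP. Partner B has the HOMO of partner B at -6.8 eV at B3LYP-D3(BJ)/def2-SVP and the LUMO of partner B at -0.8 eV at B3LYP-D3(BJ)/def2-SVP. Pairing the orbitals across the two partners, the gap from the HOMO of partner B to the LUMO of partner A at B3LYP-D3(BJ)/def2-SVP, 6.1 eV, is larger than the gap from the HOMO of partner A to the LUMO of partner B at B3LYP-D3(BJ)/def2-SVP, 5.3 eV. Orbital energies belong to the separate molecules, though, and a sceptic wants to see the reaction itself.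

The step as drawn is `C1COC([C:6]#[N+:4][S-:7])O1.C1C[C:9](=[O:1])C1>>C1C[C:9]2(C1)[C:6](C1OCCO1)=[N:4][S:7][O:1]2`. As drawn, from left to right, this step is a 1,3-dipolar cycloaddition of a nitrile sulfide to a carbonyl group. This way round is one of two ways in which these two partners could add; calculation alone does not settle which way such partners take in an experiment.

What can be read off the drawing? Partner A holds a five-membered ring with two oxygen atoms, and partner B a four-membered ring. C6 bears the oxygen-containing ring, and C9 is a member of the other. Two bonds have to form, C6-C9 and S7-O1. The product holds a new five-membered ring. The drawn triple bond C6-N4 is a double bond in the product, and C9-O1 drops to a single bond. Several things stay open. Is there an intermediate on the way? How long are the new bonds at the saddle point, and which of them has come further? Does charge really pass between the partners, and in which direction?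

The optimised structure has C6-C9 at 1.95 Å and S7-O1 at 2.53 Å at the transition state. The product end has C6-C9 measuring 1.52 Å at the product end of the path and S7-O1 measuring 1.72 Å. Lengths alone leave the progress of each bond open. By bond order is meant the Wiberg bond order in the IAO basis, by charge the IAO charge, at B3LYP-D3(BJ)/def2-SVP. C6-C9 has covered 45% of the way to its product bond order at the transition state, and S7-O1 has covered 28% of the way to its product bond order. At the transition state, C6-C9 is further along than S7-O1. What of the bonds drawn with multiple character? The saddle point has C6-N4 with a bond order of 2.03 at the transition state and C9-O1 with a bond order of 1.56. The two forming bonds have made 36% of their change in bond order on average, and the saddle point is early. As for an intermediate, along the path the bonds change in one stage.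

Now the direction of charge. Partner A has given up 0.19 e of charge at the transition state, and partner B has taken up 0.19 e of charge at the transition state. Where does this show on the atoms? Sulfur goes from S7 with a charge of -0.11 e at the reactant end of the path to S7 with a charge of 0.21 e at the transition state. The carbonyl carbon goes from C9 with a charge of 0.39 e at the reactant end of the path to C9 with a charge of 0.28 e at the transition state.

What remains is the energy. Unless something else is named, barriers are counted from the complex of the two partners and given in enthalpy, in the gas phase, at ωB97M-V/def2-TZVP//B3LYP-D3(BJ)/def2-SVP. What does it cost to bend each partner into shape? The electronic distortion energy of partner B at B3LYP-D3(BJ)/def2-SVP in the gas phase, 13.8 kcal/mol, is smaller than that of partner A, 18.4 kcal/mol. Between the bent partners the calculation has an electronic interaction energy of -18.0 kcal/mol between the two distorted partners at the transition state at B3LYP-D3(BJ)/def2-SVP in the gas phase. How high is the step itself? The climb comes out as a 27.7 kcal/mol barrier at ωB97M-V/def2-TZVP//B3LYP-D3(BJ)/def2-SVP in the gas phase, in enthalpy, above the complex of the two partners. And where does the step end? The path closes with a -17.5 kcal/mol reaction energy at ωB97M-V/def2-TZVP//B3LYP-D3(BJ)/def2-SVP in the gas phase, in enthalpy, between the minima at the two ends of the path.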